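The bonds that have to be made and broken are read off the labelled reaction `[BH3-:7][NH3+:8].COc1ccccc1[C:4](C(F)(F)F)=[O:5]>>[BH2:7][NH2:8].COc1ccccc1[C@@H:4](C(F)(F)F)[OH:5]`. On the left stand the amine borane `[BH3-:7][NH3+:8]` and the carbonyl compound `COc1ccccc1[C:4](=[O:5])C(F)(F)F`; on the right stand `[BH2:7][NH2:8]` and the alcohol `COc1ccccc1[C@H:4]([OH:5])C(F)(F)F`. As drawn, from left to right, this step is a transfer of two hydrogens from an amine borane to a carbonyl group. Two bonds form in this step, H8-O5 and H7-C4, and two break, H8-N8 and B7-H7. The hydrogen H7 starts on the boron atom B7 and ends on the carbon atom C4. The hydrogen H8 starts on the nitrogen atom N8 and ends on the oxygen atom O5. Both hydrogens thus leave one molecule and arrive on the other: the bonded pair B7 and N8 gives them up, and the bonded pair C4 and O5 takes them up.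

The amine borane has a formal negative charge on B7 and a formal positive charge on N8. Besides H7, B7 bears two further hydrogens; besides H8, N8 bears two further hydrogens. These four hydrogens stay where they are, and neither B7 nor N8 carries a carbon group. The product that holds B7 and N8 is neutral as drawn, with two hydrogens on each of these atoms. B7-N8 is drawn as a single bond on both sides of the reaction.

In the carbonyl compound, C4 is double-bonded to O5 and bears two groups: a trifluoromethyl group and a benzene ring. The benzene ring of that molecule has six carbon atoms. The ring carbon next to the one bonded to C4 carries a methoxy group, which places the methoxy group ortho to the carbonyl group. C4-O5 drops to a single bond, and O5 ends as the oxygen of a hydroxyl group that contains H8. C4 ends with four single bonds, to the former H7, O5, the trifluoromethyl carbon and the ring carbon, and the alcohol is drawn as one mirror-image form at C4. The trifluoromethyl group, the methoxy group and the ring keep all their bonds as drawn.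

How far a bond has come means the share that it has made of its change in Wiberg bond order between the path's two ends; energies are electronic, at B3LYP-D3(BJ)/def2-SVP, in the gas phase, counted from the complex of the two partners. This step's barrier is 6.1 kcal/mol and its reaction energy -23.9 kcal/mol. The saddle point has H8-O5 at 1.49 Å (bond order 0.21), H7-C4 at 1.47 Å (bond order 0.34), H8-N8 at 1.09 Å (bond order 0.68) and B7-H7 at 1.33 Å (bond order 0.57). On the mean the four forming and breaking bonds have come 30% of their way at the saddle point; the 97 steps of its class computed alike show a median of 38%, eight of ten between 35% and 41%: this step lies under the lower end of that span. Halved at the median of their reaction energies, -15.3 kcal/mol, these steps show a median of 38% at the saddle points of the more downhill half and of 39% in the other half: within a point of each other: in this class the two halves do not part; this step is of the more downhill half. Three classes, computed alike and ordered by their median reaction energies, each with that median and, behind it, the median of how far the bonds have come at its saddle points: 1,461 steps of the kind a 1,3-dipolar cycloaddition of a nitrile oxide to an alkene: -34.6 kcal/mol, 26%; this step's own class, 97 steps: -15.3 kcal/mol, 38%; 71 steps of the kind a 1,3-dipolar cycloaddition of nitrous oxide to an alkene: +0.9 kcal/mol, 42%. Eight of ten or more of the steps of this step's class keep within 3 points of its median; allow for as much on a next step of the class. At the more reliable ωB97M-V/def2-TZVP the median reaction energy for the 1,3-dipolar cycloaddition of a nitrile oxide to an alkene would be about -45 kcal/mol in place of -34.6 kcal/mol. At ωB97M-V/def2-TZVP the median reaction energy for the 1,3-dipolar cycloaddition of nitrous oxide to an alkene would be about -5 kcal/mol in place of +0.9 kcal/mol, so over half of the steps counted for it are downhill, not uphill.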